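`C[N-:9][N+:2]#[C:3]C(F)(F)F.CO[C:6]#[C:4]C`

Two bonds have to be made here, C3-C4 and N9-C6, and none has to be broken outright. I start by reading the two partners as drawn. `C[N-:9][N+:2]#[C:3]C(F)(F)F` is a short chain: a methyl group on N9, then N2, then C3, which carries the trifluoromethyl group. N9 has the formal negative charge, N2 has the formal positive charge, and a triple bond joins N2 and C3. `C[C:4]#[C:6]OC` has a triple bond between C6 and C4; C6 carries the methoxy group and C4 carries a methyl group.

The step drawn here, read from left to right, is a 1,3-dipolar cycloaddition of a nitrile imine to an alkyne.

The alkyne has two different ends, and the ends of the chain, N9 and C3, differ as well. In the drawn product, the carbon with the methoxy group is the one bonded to N9. The ring of `CO[c:6]1[c:4](C)[c:3](C(F)(F)F)[n:2][n:9]1C` has five atoms: N9, N2, C3, C4 and C6. The methyl group on C4 stands between the trifluoromethyl group on C3 and the methoxy group on C6. Every atom of the two partners is still there in the product, so there is no by-product to deal with.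

By bond order is meant the Wiberg bond order in the IAO basis. Three bonds that already exist stay in the ring, and their computed bond orders go down: N2-N9, C3-N2 and C4-C6.

For somebody who wants to build this ring, the open matters are plain. Where on the path does the transition state lie? How high is it? And do C3-C4 and N9-C6 change together, or one after the other?

Some ground rules come next: barriers are counted from the complex of the two partners; unless something else is named they are given in electronic energy, in the gas phase, at B3LYP-D3(BJ)/def2-SVP.

The place to look is the pair of new contacts, C3 to C4 and N9 to C6. 2% into the stretch of the path in which the bonds change, the electronic energy at B3LYP-D3(BJ)/def2-SVP in the gas phase stands at 8.8 kcal/mol above the complex of the two partners; C3-C4 is 2.48 Å long (bond order 0.11), N9-C6 is 2.95 Å long (0.05).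

Then comes the top of the climb. The transition state comes at 15% of the stretch of the path in which the bonds change. Judged by how far the bond changes have come, the transition state is early. The calculation finds a barrier in electronic energy above the complex of the two partners at B3LYP-D3(BJ)/def2-SVP in the gas phase that comes to 10.7 kcal/mol. Beside it stands a barrier in electronic energy above the complex of the two partners at ωB97M-V/def2-TZVP//B3LYP-D3(BJ)/def2-SVP in the gas phase that comes to 14.7 kcal/mol.

Now the two new bonds, read one against the other. Along the path C3-C4 changes before N9-C6. In numbers, C3-C4 reaches half of its change at 33% of the stretch of the path in which the bonds change, and N9-C6 reaches half of its change at 66% of that stretch.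

How do the two contacts stand near the middle of the stretch? 49% into the stretch of the path in which the bonds change, the electronic energy at B3LYP-D3(BJ)/def2-SVP in the gas phase stands at 16.0 kcal/mol below the complex of the two partners; C3-C4 is 1.58 Å long (bond order 0.96), N9-C6 is 2.44 Å long (0.39).

The final place to check is the far side of the stretch, where the same two contacts are measured once more. 99% into that stretch the energy stands at -88.5 kcal/mol; C3-C4 is 1.42 Å long (bond order 1.25), N9-C6 is 1.49 Å long (1.12). At 99% of that stretch the path is not yet at its end: the energy there lies 25.6 kcal/mol above the minimum at the product end of the path. The calculation gives a reaction energy in electronic energy between the minima at the two ends of the path at B3LYP-D3(BJ)/def2-SVP in the gas phase that comes to -114.1 kcal/mol.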